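`C[C:6](=O)[C:1](=[O:4])/[CH:8]=[C:5](\C)O`

I start with what is drawn. C1 carries the carbonyl oxygen O4 and the acetyl group through C6. C8 stands next to C1 and bears one hydrogen. C5 is doubly bonded to C8 and bears a methyl group and a hydroxyl group. The step as drawn is `C[C:6](=O)[C:1](=[O:4])/[CH:8]=[C:5](\C)O>>C[C:6](=O)[C:5](C)(O)[CH:8]=[C:1]=[O:4]`.

I read the changes off the two sides. C6-C5 forms. C1-C6 breaks. C1-C8 rises to a double bond. C5-C8 drops to a single bond. So the acetyl group moves from C1 to C5, across C8. C1 ends as the central carbon of a ketene, and C5 ends with four single bonds.

Now what one would expect from these structures. The forecaster reasoned that C6 has to bridge C1 and C5 with poor overlap on both sides. It guessed a barrier of the order found for forbidden-type acyl shifts. The forecaster expected a clearly uphill step, since the product would trade conjugation for a ketene. It concluded that such a step should put the transition state close to the product side. The forecaster expected C1-C6 to be essentially broken before C6 closes in on C5. The forecaster argued that C1 could relieve the loss of C6 by becoming a ketene. Formation of C6-C5 would then complete the motion in a distinct later phase. So the path should run in two stages: breaking and then forming.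

Now I follow the path. I fix my terms. Unless something else is named, an energy here is an electronic energy at B3LYP-D3(BJ)/def2-SVP in the gas phase, and a barrier is counted from the minimum at the reactant end of the path. Charges are IAO charges and bond orders are Wiberg bond orders in the IAO basis.

I look at C6-C5 and C1-C6. At 1% of the stretch of the path in which the bonds change the electronic energy at B3LYP-D3(BJ)/def2-SVP in the gas phase is 39.6 kcal/mol above the minimum at the reactant end of the path, with C6-C5 at 2.47 Å (bond order 0.03), C1-C6 at 1.64 Å (0.84).

Where does the transition state lie? The transition state lies at 35% of the stretch of the path in which the bonds change. The blind forecast that the transition state would be late does not hold: judged by how far the bond changes have come, the transition state is central.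

How high does the saddle point stand? The calculation gives a barrier in electronic energy above the minimum at the reactant end of the path at B3LYP-D3(BJ)/def2-SVP in the gas phase that comes to 62.8 kcal/mol. Beside it stands a barrier in electronic energy above the minimum at the reactant end of the path at ωB97M-V/def2-TZVP//B3LYP-D3(BJ)/def2-SVP in the gas phase that comes to 64.6 kcal/mol. The blind forecast of 40.0 kcal/mol for the barrier in electronic energy above the minimum at the reactant end of the path at B3LYP-D3(BJ)/def2-SVP in the gas phase was 22.8 kcal/mol too low.

I go on along the path and take C6-C5 and C1-C6 again. At 50% of the stretch of the path in which the bonds change the electronic energy at B3LYP-D3(BJ)/def2-SVP in the gas phase is 57.6 kcal/mol above the minimum at the reactant end of the path, with C6-C5 at 2.15 Å (bond order 0.46), C1-C6 at 2.13 Å (0.21). At 50% of that stretch the path is not yet at its end: the energy there lies 47.9 kcal/mol above the minimum at the product end of the path. The step as a whole has a reaction energy in electronic energy between the minima at the two ends of the path at B3LYP-D3(BJ)/def2-SVP in the gas phase that comes to 9.7 kcal/mol. The blind forecast that the path would run in two stages does not hold: along the path the bonds change in one stage. The sequence: the forecast that C1-C6 would change before C6-C5 along the path has the numbers leaning in its favour: the bond orders put the breaking of C1-C6 ahead, though the lead is not wide enough on every measure for a firm call.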